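`C[N:3]1[C:2](=[O:7])[C:8](=O)[C:4](Cl)=[C:5]1C1CC1`

The ring as drawn has five atoms: N3 carries a methyl group, C2 and C8 are adjacent carbonyl carbons, C4 carries the chlorine atom and C5 carries the cyclopropyl group. C2, with its oxygen O7, stands between N3 and C8. The step is drawn as `C[N:3]1[C:2](=[O:7])[C:8](=O)[C:4](Cl)=[C:5]1C1CC1>>C/[N:3]=[C:5](\C1CC1)[C:4](Cl)=[C:8]=O.[C-:2]#[O+:7]`. Two bonds break, N3-C2 and C2-C8, and C2 leaves with O7 as carbon monoxide. As drawn, from left to right, this step is a loss of carbon monoxide from a pyrrole-2,3-dione to an imidoylketene. On the open-chain side of the drawing, N3-C5 rises to a double bond, C8-C4 rises to a double bond, C4-C5 drops to a single bond and C2-O7 rises to a triple bond.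

How high does the saddle point between these two sides stand, what energy separates the sides, and how far do these numbers differ from level to level? The saddle point and the minima on both sides were optimised at B3LYP-D3(BJ)/def2-SVP, and each other level named here is a single point on those structures. For the energies, the level is B3LYP-D3(BJ)/def2-SVP in the gas phase, the energies are given in electronic energy and a barrier is counted from the reactant at its lowest located minimum, unless something else is named. The calculation arrives at a barrier that comes to 53.0 kcal/mol in electronic energy above the reactant at its lowest located minimum at B3LYP-D3(BJ)/def2-SVP in the gas phase. Across the step as a whole stands a reaction energy of 49.0 kcal/mol in electronic energy between the separate, relaxed molecules of the two sides at B3LYP-D3(BJ)/def2-SVP in the gas phase.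

What do the two levels with the other basis set give? The first of them yields a barrier that comes to 51.0 kcal/mol in electronic energy above the reactant at its lowest located minimum at B3LYP/6-31G(d)//B3LYP-D3(BJ)/def2-SVP in the gas phase. The step as a whole there carries a reaction energy of 43.0 kcal/mol in electronic energy between the separate, relaxed molecules of the two sides at B3LYP/6-31G(d)//B3LYP-D3(BJ)/def2-SVP in the gas phase. Set against the geometry's own level, from B3LYP-D3(BJ)/def2-SVP to B3LYP/6-31G(d)//B3LYP-D3(BJ)/def2-SVP the barrier, counted from the reactant at its lowest located minimum, falls by 2.0 kcal/mol; both barriers are in electronic energy in the gas phase. The companion level yields a barrier that comes to 50.4 kcal/mol in electronic energy above the reactant at its lowest located minimum at B3LYP-D3(BJ)/6-31G(d)//B3LYP-D3(BJ)/def2-SVP in the gas phase. Its figure for the whole step is a reaction energy of 46.9 kcal/mol in electronic energy between the separate, relaxed molecules of the two sides at B3LYP-D3(BJ)/6-31G(d)//B3LYP-D3(BJ)/def2-SVP in the gas phase. In the same comparison, from B3LYP-D3(BJ)/def2-SVP to B3LYP-D3(BJ)/6-31G(d)//B3LYP-D3(BJ)/def2-SVP the barrier, counted from the reactant at its lowest located minimum, falls by 2.6 kcal/mol; both barriers are in electronic energy in the gas phase.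

And with another functional on the original basis set? This saddle point then stands at a barrier that comes to 61.4 kcal/mol in electronic energy above the reactant at its lowest located minimum at PBE0-D3(BJ)/def2-SVP//B3LYP-D3(BJ)/def2-SVP in the gas phase. The whole step comes out as a reaction energy of 58.0 kcal/mol in electronic energy between the separate, relaxed molecules of the two sides at PBE0-D3(BJ)/def2-SVP//B3LYP-D3(BJ)/def2-SVP in the gas phase. Here, from B3LYP-D3(BJ)/def2-SVP to PBE0-D3(BJ)/def2-SVP//B3LYP-D3(BJ)/def2-SVP the barrier, counted from the reactant at its lowest located minimum, rises by 8.4 kcal/mol; both barriers are in electronic energy in the gas phase.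

The remaining level differs in both functional and basis set. It assigns this saddle point a barrier that comes to 53.5 kcal/mol in electronic energy above the reactant at its lowest located minimum at ωB97X-D/def2-TZVP//B3LYP-D3(BJ)/def2-SVP in the gas phase. For the whole step it assigns a reaction energy of 41.8 kcal/mol in electronic energy between the separate, relaxed molecules of the two sides at ωB97X-D/def2-TZVP//B3LYP-D3(BJ)/def2-SVP in the gas phase. In this last comparison, from B3LYP-D3(BJ)/def2-SVP to ωB97X-D/def2-TZVP//B3LYP-D3(BJ)/def2-SVP the barrier, counted from the reactant at its lowest located minimum, moves by 0.5 kcal/mol: the two values count as about the same; both barriers are in electronic energy in the gas phase.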